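What can be read off the drawings before any number is asked for? The two partners are `C=C` and `CCCN`, written with labels as `[CH2:2]=[CH2:4]` and `C[CH2:9][CH2:6]N`. C2 and C4 are the two methylene ends of the alkene and carry nothing but hydrogen. C6 bears the amino group and the hydrogen H6. Its neighbour C9 bears a methyl group and the hydrogen H9. The products are `CC` and `C/C=C/N`.

Which bonds have to change? C6-H6 breaks and C9-H9 breaks on the amine. C4-H6 forms and C2-H9 forms on the alkene. C6-C9 rises to a double bond, and C4-C2 drops to a single bond. At the transition state the reacting atoms form a ring of six atoms.

What would one expect from this alone? The forecaster reasoned that the lone pair of the amino group pushes electron density into the bond from C6 to H6. It reasoned that H6 becomes the hydride-like hydrogen of the pair, so that C6-H6 should change before C9-H9. The forecaster thought that the two hydrogens would still travel over a single transition state, so the path should run in one stage. The forecaster argued that two bonds to hydrogen have to be stretched at once toward a weak acceptor, and it expected the transition state to be central on that ground. The barrier was expected to be that of an uncatalysed cyclic transfer of a hydrogen pair, and the forecaster thought that the amino group would take something off it.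

Two conventions have to be fixed before the path can be followed. For the energies, barriers are counted from the complex of the two partners; unless something else is named they are given in electronic energy, in the gas phase, at B3LYP-D3(BJ)/def2-SVP. For the bonds, by bond order is meant the Wiberg bond order in the IAO basis.

Where do the four bonds to hydrogen stand at the reactant end of the path? Here H6 and H9 are to be looked for between their old and their new carbon atoms: 1% into the stretch of the path in which the bonds change, the electronic energy at B3LYP-D3(BJ)/def2-SVP in the gas phase stands at 16.4 kcal/mol above the complex of the two partners; C4-H6 is 1.90 Å long (bond order 0.05), C2-H9 is 1.89 Å long (0.05), C6-H6 is 1.10 Å long (0.90), C9-H9 is 1.10 Å long (0.89).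

Where along this stretch is the top? The calculation answers that the transition state lies at 50% of the stretch of the path in which the bonds change. How much does the top cost? At the level of the geometry the saddle point has a barrier in electronic energy above the complex of the two partners at B3LYP-D3(BJ)/def2-SVP in the gas phase that comes to 43.8 kcal/mol. Set beside it, the second level yields a barrier in electronic energy above the complex of the two partners at ωB97M-V/def2-TZVP//B3LYP-D3(BJ)/def2-SVP in the gas phase that comes to 51.0 kcal/mol. On the height, the blind forecast of 44.0 kcal/mol for the barrier in electronic energy above the complex of the two partners at B3LYP-D3(BJ)/def2-SVP in the gas phase came out 0.2 kcal/mol too high, which counts as a hit. The blind forecast that the transition state would be central holds: judged by how far the bond changes have come, the transition state is central.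

What is there to look at beyond the top? The same four distances, now on the product side, with attention to which carbon each hydrogen sits on: 77% into the stretch of the path in which the bonds change, the electronic energy at B3LYP-D3(BJ)/def2-SVP in the gas phase stands at 22.0 kcal/mol above the complex of the two partners; C4-H6 is 1.10 Å long (bond order 0.86), C2-H9 is 1.11 Å long (0.85), C6-H6 is 1.72 Å long (0.10), C9-H9 is 1.71 Å long (0.10).

Do the two bonds that form keep pace? In the calculation, along the path C4-H6 and C2-H9 change together. And the two that break, the point on which the amino group was brought in? Concerning the sequence, the blind forecast that C6-H6 would change before C9-H9 along the path does not hold: along the path C6-H6 and C9-H9 change together. That leaves the shape of the path as the one open question, and here the forecast that the path would run in one stage holds: along the path the bonds change in one stage.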